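`CN(C)C(=O)[CH:4]=[N+:5]=[N-:6].C1CC1[C:7]#[CH:9]`

What does exchanging the methyl group on C7 for a cyclopropyl group do to the barrier and the transition state of this cycloaddition? The cyclopropyl member is drawn as `CN(C)C(=O)[CH:4]=[N+:5]=[N-:6].C1CC1[C:7]#[CH:9]>>CN(C)C(=O)[C@H:4]1[N:5]=[N:6][C:7](C2CC2)=[CH:9]1`. In the diazo compound `CN(C)C(=O)[CH:4]=[N+:5]=[N-:6]`, C4 carries the dimethylamide group and one hydrogen, and it is joined to the N5-N6 unit. In the alkyne, C9 is the terminal carbon with its hydrogen, and C7 is the inner carbon that bears the varied group: cyclopropyl in `[CH:9]#[C:7]C1CC1`, methyl in `[CH:9]#[C:7]C`. Two bonds form, C4-C9 and N6-C7, and a ring of five atoms closes. The varied group thus sits directly on an atom that gains a bond, and the dimethylamide group stands unchanged in both members.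

The forecaster reasoned that the amide would make the diazo compound the electron-poor partner, with the alkyne donating from its filled orbital. The forecaster argued that the bent ring bonds of a cyclopropyl group would conjugate with the alkyne and raise that orbital further than a methyl group would. It expected the cyclopropyl member to have the lower barrier. It also guessed a figure for the gap between the two.

Energies are given in electronic energy at ωB97M-V/def2-TZVP//B3LYP-D3(BJ)/def2-SVP in the gas phase and a barrier is counted from the separated molecules, unless something else is named. The blind forecast that the cyclopropyl member would have the lower barrier holds: the barrier in electronic energy above the separated molecules at ωB97M-V/def2-TZVP//B3LYP-D3(BJ)/def2-SVP in the gas phase for the cyclopropyl member, 20.7 kcal/mol, is lower than that for the methyl member, 21.8 kcal/mol. On the size of the gap, the blind forecast of 1.5 kcal/mol for the gap by which the cyclopropyl member would lie below the other, both barriers taken in electronic energy above the separated molecules at ωB97M-V/def2-TZVP//B3LYP-D3(BJ)/def2-SVP in the gas phase, came out 0.4 kcal/mol too large, which counts as a hit. Going from the methyl group to the cyclopropyl group on C7, the barrier in electronic energy above the separated molecules at ωB97M-V/def2-TZVP//B3LYP-D3(BJ)/def2-SVP in the gas phase of the cyclopropyl member lies 1.1 kcal/mol below that of the methyl member.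

Now the two transition states. The reacting atoms form a ring of five atoms in each, with the carbonyl group on C4 s-trans. By bond order is meant the Wiberg bond order in the IAO basis, by charge the IAO charge, at B3LYP-D3(BJ)/def2-SVP. The transition state is early in both members. The bond to ask about is N6-C7, on the atom that bears the varied group, and its partner is C4-C9 at the other end of the alkyne. The two members are about the same in the mean share of their change in bond order that the two forming bonds have made, the charge on C4, the charge on N6, the charge on C9, the charge on C7 and the synchronicity, all at the transition state.

The step ends in the five-membered rings `CN(C)C(=O)[C@@H]1C=C(C2CC2)N=N1` and `CC1=C[C@@H](C(=O)N(C)C)N=N1`. The reaction energy in electronic energy between the separate, relaxed molecules of the two sides at ωB97M-V/def2-TZVP//B3LYP-D3(BJ)/def2-SVP in the gas phase for the methyl member, -50.2 kcal/mol, and that for the cyclopropyl member, -50.5 kcal/mol, are about the same.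

One last comparison concerns the two barriers. The barrier in electronic energy above the separated molecules at B3LYP-D3(BJ)/def2-SVP in the gas phase for the methyl member, 16.7 kcal/mol, and that for the cyclopropyl member, 16.1 kcal/mol, are about the same.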